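In `C[N:7]([SiH3:8])[C:3](C1OCCO1)=[O:6]>>C/[N:7]=[C:3](\C1OCCO1)[O:6][SiH3:8]`, Si8-O6 is the bond to be made and Si8-N7 the bond to be broken. The step drawn here, read from left to right, is a 1,3-shift of a silyl group from nitrogen to oxygen.

What is the molecule on the left? It is a neutral amide. N7 has three single bonds, to a methyl group, to Si8 and to C3. C3 is the carbonyl carbon, double-bonded to O6, which has no other partner. Si8 carries three hydrogens.

What stands on the right? It is a neutral silyl imidate, an isomer of the reactant. N7 holds the methyl group and C3, while O6 bridges C3 and Si8.

How do the bonds around C3 differ between the two sides? N7-C3 rises to a double bond and C3-O6 drops to a single bond. The new double bond is drawn with the methyl group on N7 trans to O6.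

What is the third substituent on C3? It is a carbon of a five-membered ring made of three carbons and two oxygens. This ring carbon carries one hydrogen and lies between the two ring oxygens, and the other two ring carbons are methylene groups.

Each reaction energy is taken between the reactant and the product, each at its lowest located minimum; the comparison is of electronic energies in the gas phase; the two levels differ in how the energy is computed, not in the structures: the geometries are those of B3LYP-D3(BJ)/def2-SVP. This step's reaction energy is 4.8 kcal/mol at B3LYP/def2-SVP and 6.9 kcal/mol at B3LYP-D3(BJ)/def2-SVP: a shift of +2.1 kcal/mol. Over 198 counted steps of this class, the shift has a median of +1.9 kcal/mol, eight of ten from +1.0 kcal/mol to +3.6 kcal/mol; this step is among those counted and lies inside that span. With a further step of this class in hand, add 1.9 kcal/mol to its reaction energy at B3LYP/def2-SVP to estimate the one at B3LYP-D3(BJ)/def2-SVP, with a margin of 1.7 kcal/mol (how far that span reaches from its median); such a margin covers the move from one level to the other and says nothing of the error left at the second. This step by the rule: 4.8 kcal/mol plus 1.9 kcal/mol comes to 6.7 kcal/mol; the value computed at B3LYP-D3(BJ)/def2-SVP is 6.9 kcal/mol; the difference, 0.2 kcal/mol, is inside the margin.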